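`CN(C)/[CH:8]=[CH:5]/[CH:4]=[CH2:1].O=C[CH:2]=[CH2:3]`

Two bonds have to be made here: C1-C3 forms and C8-C2 forms. No bond is marked as breaking. Around these two, the drawn structures change as follows. C1-C4 drops to a single bond, C5-C8 drops to a single bond, C3-C2 drops to a single bond, and C4-C5 rises to a double bond.

The starting materials are the diene `[CH2:1]=[CH:4]/[CH:5]=[CH:8]/N(C)C`, which carries a dimethylamino group on C8, and the alkene partner `[CH2:3]=[CH:2]C=O`, whose aldehyde group stands on C2. With labels the whole step is `CN(C)/[CH:8]=[CH:5]/[CH:4]=[CH2:1].O=C[CH:2]=[CH2:3]>>CN(C)[C@@H:8]1[CH:5]=[CH:4][CH2:1][CH2:3][C@H:2]1C=O`. The product `CN(C)[C@@H]1C=CCC[C@H]1C=O` is a cyclohexene with the amino group and the aldehyde group on neighbouring ring carbons. At the saddle point the reacting atoms form a ring of six atoms; the diene is s-cis there and the approach is exo.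

As someone who reads such results to plan a reaction, I want to know what a quoted barrier is worth. The saddle point and the minima on both sides were optimised once, and every other level is a single point on those structures. How high is the barrier at the level that found the geometries? What do the other levels give for the same structures? By how much does each number differ from the first?

A word on conventions comes before any energy: the level is B3LYP-D3(BJ)/def2-SVP in the gas phase and the energies are given in electronic energy, unless something else is named; a barrier is counted from the separated molecules.

For the climb to this exo saddle point, keeping the structures of the saddle point and of the minima on both sides as B3LYP-D3(BJ)/def2-SVP gave them, the barrier in electronic energy above the separated molecules in the gas phase is 2.9 kcal/mol at B3LYP-D3(BJ)/def2-SVP, 2.7 kcal/mol at B3LYP-D3(BJ)/6-31G(d), 9.6 kcal/mol at M06-2X/def2-TZVP, 1.5 kcal/mol at PBE0-D3(BJ)/def2-SVP and 4.5 kcal/mol at PBE0-D3(BJ)/def2-TZVP.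

The reaction energies are a separate matter. The geometry's own level yields a reaction energy in electronic energy between the separate, relaxed molecules of the two sides at B3LYP-D3(BJ)/def2-SVP in the gas phase that comes to -34.2 kcal/mol. With the second basis set one obtains a reaction energy in electronic energy between the separate, relaxed molecules of the two sides at B3LYP-D3(BJ)/6-31G(d)//B3LYP-D3(BJ)/def2-SVP in the gas phase that comes to -35.1 kcal/mol. Next stands a reaction energy in electronic energy between the separate, relaxed molecules of the two sides at M06-2X/def2-TZVP//B3LYP-D3(BJ)/def2-SVP in the gas phase that comes to -34.5 kcal/mol. The fourth level returns a reaction energy in electronic energy between the separate, relaxed molecules of the two sides at PBE0-D3(BJ)/def2-SVP//B3LYP-D3(BJ)/def2-SVP in the gas phase that comes to -44.0 kcal/mol, and the fifth has a reaction energy in electronic energy between the separate, relaxed molecules of the two sides at PBE0-D3(BJ)/def2-TZVP//B3LYP-D3(BJ)/def2-SVP in the gas phase that comes to -37.7 kcal/mol.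

Now the shifts of the barrier against the geometry's own level, in the same order. In electronic energy in the gas phase, the change from B3LYP-D3(BJ)/def2-SVP to B3LYP-D3(BJ)/6-31G(d)//B3LYP-D3(BJ)/def2-SVP moves the barrier, counted from the separated molecules, by 0.2 kcal/mol, which counts as about the same. In electronic energy in the gas phase, the change from B3LYP-D3(BJ)/def2-SVP to M06-2X/def2-TZVP//B3LYP-D3(BJ)/def2-SVP raises the barrier, counted from the separated molecules, by 6.7 kcal/mol. In electronic energy in the gas phase, the change from B3LYP-D3(BJ)/def2-SVP to PBE0-D3(BJ)/def2-SVP//B3LYP-D3(BJ)/def2-SVP lowers the barrier, counted from the separated molecules, by 1.4 kcal/mol. In electronic energy in the gas phase, the change from B3LYP-D3(BJ)/def2-SVP to PBE0-D3(BJ)/def2-TZVP//B3LYP-D3(BJ)/def2-SVP raises the barrier, counted from the separated molecules, by 1.6 kcal/mol.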